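Notes to self. Start at the reactant end of the path, with both partners exactly as drawn: `N#CC[N:2]=[N+:8]=[N-:5].CC(=O)c1ccc([C:3]#[C:7]C)cc1>>CC(=O)c1ccc(-[c:3]2[n:5][n:8][n:2](CC#N)[c:7]2C)cc1`. As drawn, from left to right, this step is a 1,3-dipolar cycloaddition of an azide to an alkyne.

Left side first. In the azide the chain of three nitrogens runs N2, N8, N5. N2 carries the methylene that bears the cyano group, N8 has the formal plus charge and N5 the formal minus charge. In the other partner C3 and C7 share the triple bond. C3 is attached to the benzene ring, and C7 carries a methyl group. The benzene ring also bears an acetyl group, para to C3.

Now the right side. The product holds a new five-membered ring with three nitrogens and two carbons in it. Walking round that ring by label gives C3, N5, N8, N2, C7 and back to C3. Two bonds form, N2-C7 and N5-C3, and each joins one end of the nitrogen chain to one end of the old triple bond. C7-C3 and N8-N5 stay as bonds of the ring. C3 keeps its benzene ring, C7 keeps its methyl group and N2 keeps its methylene.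

Bookkeeping for everything below: energies are given in electronic energy at B3LYP-D3(BJ)/def2-SVP in the gas phase and a barrier is counted from the complex of the two partners, unless something else is named. Likewise, charges are IAO charges and bond orders are Wiberg bond orders in the IAO basis.

How high is the climb to the transition state? The calculation gives a barrier of 22.0 kcal/mol at B3LYP-D3(BJ)/def2-SVP in the gas phase, in electronic energy, above the complex of the two partners. Beside it stands a barrier of 25.3 kcal/mol at ωB97M-V/def2-TZVP//B3LYP-D3(BJ)/def2-SVP in the gas phase, in electronic energy, above the complex of the two partners.

Where on the stretch of bond change does that transition state lie? The transition state is reached at 28% of the stretch of the path in which the bonds change.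

Is it early or late when the bond orders are the judge? Early or late is judged here by the bond orders: on average the two forming bonds have come 21% of their way at the transition state (early under 40%, late over 60%), which makes it early; the place on the way, in per cent of the stretch, is a second measure.

For the record, the path runs in one stage.

Now the two new bonds against each other. Do N5-C3 and N2-C7 change together, or one after the other? Along the path N5-C3 and N2-C7 change together.

Where does each of them reach the midpoint of its change? N2-C7 reaches half of its change at 56% of the stretch of the path in which the bonds change, and N5-C3 reaches half of its change at 54% of that stretch.

On along the path, for N2-C7 and N5-C3, once 50% of the stretch of the path in which the bonds change lies behind, the electronic energy at B3LYP-D3(BJ)/def2-SVP in the gas phase has come to 14.9 kcal/mol above the complex of the two partners; N2-C7 measures 1.99 Å (bond order 0.54), N5-C3 measures 1.95 Å (0.59).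

Then, for the same two bonds, once 97% of that stretch lies behind, the energy has come to -44.7 kcal/mol; N2-C7 measures 1.46 Å (bond order 1.14), N5-C3 measures 1.44 Å (1.20).

The point at 97% of that stretch is not the path's end: its energy stands 21.0 kcal/mol above the minimum at the product end of the path. The whole step has a reaction energy of -65.7 kcal/mol at B3LYP-D3(BJ)/def2-SVP in the gas phase, in electronic energy, between the minima at the two ends of the path.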